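`CCC[N:7](C)C.N#C[CH2:3][Br:5]`

Start with the left side as drawn. N7 is the nitrogen of a tertiary amine and carries two methyl groups and a propyl chain. C3 is a methylene carbon that stands between a cyano group and Br5.

The step as drawn is `CCC[N:7](C)C.N#C[CH2:3][Br:5]>>CCC[N+:7](C)(C)[CH2:3]C#N.[Br-:5]`. N7-C3 forms and C3-Br5 breaks, and two neutral molecules become a cation and a bromide anion. As drawn, from left to right, this step is a Menshutkin reaction (an amine with an alkyl halide).

How high should the barrier be, judging from these structures alone? The forecaster reasoned that the cyano group next to C3 would stabilise the transition state through its low-lying pi system. The forecaster expected bromide to be a good leaving group, with its departing charge well solvated. The forecaster judged that the groups on N7 would raise the barrier a little. The forecaster concluded that the barrier would lie well below that of a simple alkyl bromide.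

And the energy of the whole step? The forecaster reasoned that the surrounding dielectric would stabilise both ions. It expected the cyano group to destabilise the ammonium cation slightly through induction. The forecaster concluded that the step would run downhill.

Now the calculation. Energies are given in electronic energy at ωB97M-V/def2-TZVP//B3LYP-D3(BJ)/ma-def2-SVP (with p functions on hydrogen) in a conductor-like polarizable continuum model of acetonitrile, unless something else is named, and a barrier is counted from the separated molecules; the geometries were optimised in that medium too.

What, then, is the height of the barrier? The calculation gives a barrier in electronic energy above the separated molecules at ωB97M-V/def2-TZVP//B3LYP-D3(BJ)/ma-def2-SVP (with p functions on hydrogen) in a conductor-like polarizable continuum model of acetonitrile that comes to 10.3 kcal/mol. The blind forecast of 17.0 kcal/mol for the barrier in electronic energy above the separated molecules at ωB97M-V/def2-TZVP//B3LYP-D3(BJ)/ma-def2-SVP (with p functions on hydrogen) in a conductor-like polarizable continuum model of acetonitrile came out 6.7 kcal/mol too high.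

What happens to that figure in the other kinds of energy? Zero-point energy is the vibrational energy that a molecule keeps even at absolute zero. Going from electronic energy to electronic energy with zero-point energy at B3LYP-D3(BJ)/ma-def2-SVP (with p functions on hydrogen) in a conductor-like polarizable continuum model of acetonitrile raises the barrier, counted from the separated molecules, by 1.3 kcal/mol. The step then stands at a barrier in electronic energy with zero-point energy above the separated molecules at ωB97M-V/def2-TZVP//B3LYP-D3(BJ)/ma-def2-SVP (with p functions on hydrogen) in a conductor-like polarizable continuum model of acetonitrile that comes to 11.6 kcal/mol.

Enthalpy comes next: going from electronic energy to enthalpy at B3LYP-D3(BJ)/ma-def2-SVP (with p functions on hydrogen) in a conductor-like polarizable continuum model of acetonitrile raises the barrier, counted from the separated molecules, by 1.4 kcal/mol. Here the step shows a barrier in enthalpy above the separated molecules at ωB97M-V/def2-TZVP//B3LYP-D3(BJ)/ma-def2-SVP (with p functions on hydrogen) in a conductor-like polarizable continuum model of acetonitrile that comes to 11.6 kcal/mol.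

Free energy is the next kind: going from electronic energy to free energy (harmonic, 1 atm) at B3LYP-D3(BJ)/ma-def2-SVP (with p functions on hydrogen) in a conductor-like polarizable continuum model of acetonitrile raises the barrier, counted from the separated molecules, by 13.1 kcal/mol. This treatment yields a barrier in free energy (harmonic, 1 atm) above the separated molecules at ωB97M-V/def2-TZVP//B3LYP-D3(BJ)/ma-def2-SVP (with p functions on hydrogen) in a conductor-like polarizable continuum model of acetonitrile that comes to 23.3 kcal/mol.

The low modes are taken up next: going from electronic energy to free energy (low modes after Grimme, 1 atm) at B3LYP-D3(BJ)/ma-def2-SVP (with p functions on hydrogen) in a conductor-like polarizable continuum model of acetonitrile raises the barrier, counted from the separated molecules, by 14.0 kcal/mol. The computed figure becomes a barrier in free energy (low modes after Grimme, 1 atm) above the separated molecules at ωB97M-V/def2-TZVP//B3LYP-D3(BJ)/ma-def2-SVP (with p functions on hydrogen) in a conductor-like polarizable continuum model of acetonitrile that comes to 24.2 kcal/mol.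

The standard state remains. Changing it gives a barrier in free energy (harmonic, 1 M) above the separated molecules at ωB97M-V/def2-TZVP//B3LYP-D3(BJ)/ma-def2-SVP (with p functions on hydrogen) in a conductor-like polarizable continuum model of acetonitrile that comes to 21.4 kcal/mol. The Grimme treatment at that same standard state brings a barrier in free energy (low modes after Grimme, 1 M) above the separated molecules at ωB97M-V/def2-TZVP//B3LYP-D3(BJ)/ma-def2-SVP (with p functions on hydrogen) in a conductor-like polarizable continuum model of acetonitrile that comes to 22.3 kcal/mol.

Where does the step lead? The separate molecules show a reaction energy in electronic energy between the separate, relaxed molecules of the two sides at ωB97M-V/def2-TZVP//B3LYP-D3(BJ)/ma-def2-SVP (with p functions on hydrogen) in a conductor-like polarizable continuum model of acetonitrile that comes to -22.6 kcal/mol. The blind forecast of -11.0 kcal/mol for the reaction energy in electronic energy between the separate, relaxed molecules of the two sides at ωB97M-V/def2-TZVP//B3LYP-D3(BJ)/ma-def2-SVP (with p functions on hydrogen) in a conductor-like polarizable continuum model of acetonitrile came out 11.6 kcal/mol too high. The path's two ends have a reaction energy in electronic energy between the minima at the two ends of the path at ωB97M-V/def2-TZVP//B3LYP-D3(BJ)/ma-def2-SVP (with p functions on hydrogen) in a conductor-like polarizable continuum model of acetonitrile that comes to -26.0 kcal/mol. The same minima show a reaction energy in electronic energy between the minima at the two ends of the path at B3LYP-D3(BJ)/ma-def2-SVP (with p functions on hydrogen) in a conductor-like polarizable continuum model of acetonitrile that comes to -26.8 kcal/mol.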